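`CO[CH:5]=[CH2:8].Fc1c(F)c(F)c([C:6](=[O:3])[O:7][OH:4])c(F)c1F>>CO[C@H:5]1[CH2:8][O:4]1.Fc1c(F)c(F)c([C:6]([OH:3])=[O:7])c(F)c1F`

`CO[CH:5]=[CH2:8].Clc1ccc([C:6](=[O:3])[O:7][OH:4])cc1>>CO[C@H:5]1[CH2:8][O:4]1.Clc1ccc([C:6]([OH:3])=[O:7])cc1`

As drawn, from left to right, either reaction is an epoxidation of an alkene by a peracid (the Prilezhaev reaction).

The pentafluorophenyl member and the 4-chlorophenyl member share one alkene, methyl vinyl ether, and the same named atoms in the peracid function. In the alkene, C5 carries the methoxy group and is double-bonded to the methylene end, C8. In the peracid, C6 is the carbonyl carbon, with O3 as its double-bonded oxygen and O7 as its single-bonded one; O7 is joined to O4, and O4 carries H4. In both reactions C8-O4 and C5-O4 form, H4-O3 forms, and O4-H4 and O4-O7 break. C8-C5 drops to a single bond, C6-O3 drops to a single bond, and O7-C6 rises to a double bond.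

The one group that is changed is the aryl group on C6: a ring with fluorine on all five free positions in the pentafluorophenyl member, and a ring with chlorine para to C6 in the 4-chlorophenyl member. C6 keeps its three neighbours, and its bonds to O3 and O7 are the ones that change order. The group stands two bonds from O3 and O7 and three from O4.

The products are an epoxide and a carboxylic acid. The epoxide is the same in both reactions: a three-membered ring of two carbons and one oxygen, with a methoxy group on one ring carbon. O4 becomes the ring oxygen, bonded to C5 and C8. The acid keeps its member's aryl group on C6, with O7 as its carbonyl oxygen and O3 as its hydroxyl oxygen, bearing H4.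

One set of geometries, from the gas phase, serves both media; the zero of both barriers is the separated molecules; a gap is called only where it is larger than 1.0 kcal/mol; every barrier below is an electronic energy at B3LYP-D3(BJ)/def2-SVP.

In the gas phase one finds a barrier of 6.4 kcal/mol for the pentafluorophenyl member and of 8.3 kcal/mol for the 4-chlorophenyl member, a gap of 1.9 kcal/mol with the pentafluorophenyl member as the lower.

The pentafluorophenyl member's barrier stands at 4.2 kcal/mol and the 4-chlorophenyl member's at 6.3 kcal/mol in a conductor-like polarizable continuum model of acetonitrile; the gap is 2.1 kcal/mol, and the lower barrier is the pentafluorophenyl member's.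

Between the gas phase and the conductor-like model of acetonitrile the two barriers move by -2.2 kcal/mol (the pentafluorophenyl member) and -2.0 kcal/mol (the 4-chlorophenyl member); the gap, the 4-chlorophenyl member's barrier less the pentafluorophenyl member's, goes from +1.9 kcal/mol to +2.1 kcal/mol: a move of 0.2 kcal/mol.

Across 539 counted pairs of 397 reactions in this class, the sizes of the moves have these medians: 1.7 kcal/mol for a barrier, 0.5 kcal/mol for a gap; for eight of ten gaps the move is 1.3 kcal/mol or less; where the gap is called in the gas phase, in 380 pairs, the order holds in the conductor-like model of acetonitrile in 320, turns in 3 and is too close to call in 57; this pair is among those counted.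

Where a further pair of the class comes in, the gap in the gas phase carries over to the conductor-like model of acetonitrile as it is, within 1.3 kcal/mol in eight cases of ten; against a gap's 0.5 kcal/mol, a barrier's own median move is 1.7 kcal/mol: twice as much or more; how true the continuum model is lies outside these numbers.

This pair's gap moves by 0.2 kcal/mol, within the 1.3 kcal/mol that eight of ten keep; the pentafluorophenyl member has the lower barrier in the gas phase and in the conductor-like model of acetonitrile alike: the order holds.

How often such an estimate holds was counted on some computed cases of the class; for further cases it may hold less often.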